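Question: for the step `Cc1c[n:1][c:4]([N:2]=[N+:8]=[N-:6])cn1>>Cc1c[n:1]2[c:4](cn1)[n:2][n:8][n:6]2`, which bonds change, where on the path does the transition state lie, and how high is the barrier?

N1-N6 is the one bond that has to form, and it joins the ring nitrogen N1 to the terminal nitrogen N6 of the azido group on C4. The drawing shows no bond that breaks: the chain C4, N2, N8, N6 stays connected throughout. The step drawn here, read from left to right, is an azide-tetrazole ring closure. The product carries a five-membered ring fused to the six-membered ring. The only other substituent, a methyl group, stands on the ring carbon opposite C4; it is bonded to neither end of the new bond.

How far apart are N1 and N6 at the saddle point? The optimised transition state has N1-N6 at 1.95 Å at the transition state, to be set beside N1-N6 at 1.34 Å at the product end of the path. How far has the bonding itself moved? The charges are IAO charges and the bond orders are of Wiberg's kind, in the IAO basis, at B3LYP-D3(BJ)/def2-SVP. The calculation finds an N1-N6 bond order of 0.48 at the transition state, a C4-N2 bond order of 1.21 and an N8-N6 bond order of 2.07. N1-N6 has made 38% of its change in bond order. The transition state is early. The path has a single stage.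

What charge do the two ends of the new bond carry? At the ring end the calculation has N1 with a charge of -0.29 e at the reactant end of the path, then N1 with a charge of -0.15 e at the transition state. At the azido end the values are N6 with a charge of -0.13 e at the reactant end of the path and N6 with a charge of -0.07 e at the transition state.

How high is the climb? The level is ωB97X-D/def2-TZVP//B3LYP-D3(BJ)/def2-SVP in the gas phase and the energies are given in electronic energy with zero-point energy, unless something else is named; a barrier is counted from the minimum at the reactant end of the path. The calculation puts the step at a 22.3 kcal/mol barrier in electronic energy with zero-point energy above the minimum at the reactant end of the path at ωB97X-D/def2-TZVP//B3LYP-D3(BJ)/def2-SVP in the gas phase. Does a surrounding medium alter the height? Going from the gas phase to the SMD (solvation model based on density) continuum model of acetonitrile at B3LYP-D3(BJ)/def2-SVP, in electronic energy, lowers the barrier, counted from the reactant at its lowest located minimum, by 2.3 kcal/mol. Where does the step end? The step closes with a reaction energy in electronic energy with zero-point energy between the minima at the two ends of the path at ωB97X-D/def2-TZVP//B3LYP-D3(BJ)/def2-SVP in the gas phase that comes to -0.9 kcal/mol.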